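Student: How high is the barrier for this step, and how far does that number differ from one level of theory to another?

Tutor: Start with the reaction as drawn: `CN[C:7](=[O:9])[CH:4](C)[CH:3](O)[CH3:8]>>O[CH:3]=[CH2:8].CN/[C:7]([OH:9])=[CH:4]/C`. On the left, C7 carries the carbonyl oxygen O9 and a methylamino group. Next to it stands C4, which bears a methyl group. C4 is joined to C3, and C3 carries a hydroxyl group and the methyl carbon C8. H8 is one of the hydrogens on C8.

Now read across to the right, where the molecule has become two fragments. C3-C4 breaks, C8-H8 breaks and O9-H8 forms, so H8 has passed from carbon to oxygen. C3-C8 rises to a double bond, C4-C7 rises to a double bond, and C7-O9 drops to a single bond. At the saddle point the reacting atoms H8, O9, C7, C4, C3 and C8 form a ring of six atoms. The saddle point and the minima on both sides were optimised at B3LYP-D3(BJ)/def2-SVP, and every other level here is a single point on those geometries.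

Two questions are open. What does going to another level do to the barrier? And how high is the barrier at each level?

For the energies, barriers are counted from the minimum at the reactant end of the path; unless something else is named they are given in electronic energy, in the gas phase, at B3LYP-D3(BJ)/def2-SVP. Begin with the dispersion term. At B3LYP-D3(BJ)/def2-SVP, in electronic energy, the D3(BJ) dispersion term moves the barrier, counted from the minimum at the reactant end of the path, by 0.8 kcal/mol, which counts as about the same. Then comes ωB97M-V/def2-TZVP, and in electronic energy in the gas phase, the change from B3LYP-D3(BJ)/def2-SVP to ωB97M-V/def2-TZVP//B3LYP-D3(BJ)/def2-SVP raises the barrier, counted from the minimum at the reactant end of the path, by 7.5 kcal/mol.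

Now the heights themselves, in the same order of levels. For this saddle point, the barrier in electronic energy above the minimum at the reactant end of the path in the gas phase, always with the saddle point and the minima on both sides as optimised at B3LYP-D3(BJ)/def2-SVP, comes to 61.1 kcal/mol at B3LYP-D3(BJ)/def2-SVP, 61.9 kcal/mol at B3LYP/def2-SVP and 68.6 kcal/mol at ωB97M-V/def2-TZVP.

The two ends of the path have an energy gap of their own, and it is worth reading level by level. The calculation gives a reaction energy in electronic energy between the minima at the two ends of the path at B3LYP-D3(BJ)/def2-SVP in the gas phase that comes to 46.2 kcal/mol. Next comes a reaction energy in electronic energy between the minima at the two ends of the path at B3LYP/def2-SVP//B3LYP-D3(BJ)/def2-SVP in the gas phase that comes to 44.8 kcal/mol. The third entry is a reaction energy in electronic energy between the minima at the two ends of the path at ωB97M-V/def2-TZVP//B3LYP-D3(BJ)/def2-SVP in the gas phase that comes to 46.7 kcal/mol.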